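`C/[C:9](=[CH:3]/[C:4](C(F)(F)F)=[O:7])[O:5][C:2](=O)CC#N>>C[C:9](/[CH:3]=[C:4](/C(F)(F)F)[O:7][C:2](=O)CC#N)=[O:5]`

`C/[C:9](=[CH:3]/[C:4](C(F)(F)F)=[O:7])[O:5][C:2](=O)c1ccccc1F>>C[C:9](/[CH:3]=[C:4](/C(F)(F)F)[O:7][C:2](=O)c1ccccc1F)=[O:5]`

As drawn, from left to right, either reaction is a 1,5-shift of an acyl group between the two oxygens of an enol ester of a 1,3-dicarbonyl compound.

The single change between the two structures is the group on C2: a cyanomethyl group in the cyanomethyl member, a 2-fluorophenyl group in the 2-fluorophenyl member. In the cyanomethyl member, C2 is bonded to a methylene carbon that carries the cyano group. In the 2-fluorophenyl member, C2 is bonded to a carbon of a benzene ring, and the fluorine stands on the neighbouring ring carbon. The remainder of each reactant is the same five-carbon chain. C9 carries a methyl group and O5 and is joined to C3 by a double bond; C3 carries one hydrogen; C4 is a carbonyl carbon, double-bonded to O7, and carries a trifluoromethyl group. O5 links C9 to C2, the carbonyl carbon of the acyl group. In both reactions O7-C2 forms and O5-C2 breaks, and the acyl group passes from O5 to O7. C9-O5 and C4-C3 each rise to a double bond, while C3-C9 and O7-C4 each drop to a single bond. The changed group therefore sits directly on C2, the atom that gains the one bond and loses the other. Each product is an enol ester in which C4 bears the trifluoromethyl group and the acyloxy group, and C9 is the carbonyl carbon of a methyl ketone.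

No structure is optimised anew in the solvent model: the geometries are the gas-phase ones; which barrier is the lower is said only for gaps over 1.0 kcal/mol; either member's barrier starts from the reactant at its lowest located minimum; electronic energy and the level B3LYP-D3(BJ)/def2-SVP apply to every barrier here.

In the gas phase the barrier is 12.3 kcal/mol for the cyanomethyl member and 13.8 kcal/mol for the 2-fluorophenyl member: the cyanomethyl member has the lower barrier, by 1.5 kcal/mol.

In a conductor-like polarizable continuum model of toluene the calculation gives 12.2 kcal/mol for the cyanomethyl member and 14.3 kcal/mol for the 2-fluorophenyl member: the two lie 2.1 kcal/mol apart, and the cyanomethyl member has the lower barrier.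

The change from the gas phase to the conductor-like model of toluene moves the cyanomethyl member's barrier by -0.1 kcal/mol and the 2-fluorophenyl member's by +0.5 kcal/mol; with its sign, as the 2-fluorophenyl member's barrier less the cyanomethyl member's, the gap reads +1.5 kcal/mol and then +2.1 kcal/mol: a move of 0.6 kcal/mol.

Over 311 counted pairs, made of 235 reactions of this class, the median size of a barrier's move is 0.3 kcal/mol, that of a gap's move 0.2 kcal/mol; 0.5 kcal/mol or less is the move of eight gaps in ten; where the gap is called in the gas phase, in 175 pairs, the order holds in the conductor-like model of toluene in 158, turns in none and is too close to call in 17; the count takes in this pair too.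

Where a further pair of the class comes in, the gap in the conductor-like model of toluene is estimated as the gap in the gas phase, plus or minus 0.5 kcal/mol in eight cases of ten; a single barrier moves further, though by less than twice as much: 0.3 kcal/mol in the median against 0.2 kcal/mol; none of these numbers says how accurate the continuum model is.

Worked on this pair: a move of 0.6 kcal/mol, beyond the allowance of 0.5 kcal/mol; the pair's order holds: the cyanomethyl member has the lower barrier in the gas phase and in the conductor-like model of toluene.

How often such an estimate holds was counted on some computed cases of the class; for further cases it may hold less often.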